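`COC(=O)[C:5](C)=[N+:1]=[N-:7].[CH:2]#[CH:6]>>COC(=O)[C@:5]1(C)[N:1]=[N:7][CH:6]=[CH:2]1`

`C[C:5](c1ccccc1)=[N+:1]=[N-:7].[CH:2]#[CH:6]>>C[C@:5]1(c2ccccc2)[N:1]=[N:7][CH:6]=[CH:2]1`

One class holds both reactions shown: taken from left to right as drawn, either one is a 1,3-dipolar cycloaddition of a diazo compound to an alkyne.

Both reactions use the same alkyne, plain acetylene with its carbons labelled C2 and C6, and in both the diazo carbon C5 carries a methyl group. On the left-hand side of the methoxycarbonyl member stand that acetylene and a diazo compound whose chain runs C5, N1, N7; the left-hand side of the phenyl member is built the same way. On the right-hand side of each stands one molecule, a five-membered ring of three carbons and two adjacent nitrogens, running C5, N1, N7, C6, C2 and back to C5. Two bonds are new on the right: C5-C2 forms, and N7-C6 forms. C5-N1 drops to a single bond. C2-C6 is a triple bond on the left and a double bond on the right. The formal charges on N1 and N7 are gone on the right. No bond is gone altogether: every pair of atoms joined on the left is still joined on the right. The one change from member to member is the group on C5: a methoxycarbonyl group in the methoxycarbonyl member, bonded through its carbonyl carbon, and a phenyl ring in the phenyl member, bonded through a ring carbon. On both sides this group sits directly on C5, an atom whose bonds change. On the left C5 is the diazo carbon; on the right it is the ring carbon bonded to N1 and C2.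

Neither the level nor the medium changes: each number is a reaction energy at B3LYP-D3(BJ)/def2-SVP in the gas phase; neither kind of energy has structures of its own: structures and harmonic frequencies are those of B3LYP-D3(BJ)/def2-SVP; right-hand side less left-hand side, taken between the separate, relaxed molecules of the two sides: that is either member's reaction energy; a difference of 1.0 kcal/mol or less is too close to call; above that, the lower reaction energy is the more negative or less positive one; zero-point correction means adding, for each molecule, the energy that its harmonic vibrations keep at absolute zero.

In electronic energy the methoxycarbonyl member shows a reaction energy of -46.6 kcal/mol, the phenyl member one of -49.6 kcal/mol; the difference comes to 3.0 kcal/mol, and the lower value belongs to the phenyl member.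

In the zero-point-corrected energy the reaction energy of the methoxycarbonyl member is -41.6 kcal/mol and that of the phenyl member -44.6 kcal/mol; the phenyl member's reaction energy is the lower of the two, by 3.0 kcal/mol.

The difference, the phenyl member's reaction energy less the methoxycarbonyl member's, is itself a reaction energy: that of a formal exchange, the phenyl member's reaction run forwards and the methoxycarbonyl member's run backwards.

Between electronic energy and the zero-point-corrected energy the shifts in reaction energy are +5.0 kcal/mol for the methoxycarbonyl member, +5.0 kcal/mol for the phenyl member; the difference is -3.0 kcal/mol both times: unchanged to the tenth.

For this class the count runs over 329 pairs, which draw on 315 reactions: this change of the kind of energy shifts a reaction energy by 4.7 kcal/mol and the difference within a pair by 0.2 kcal/mol, median sizes; in eight pairs out of ten the difference changes by at most 0.5 kcal/mol; of 261 pairs with a lower member in electronic energy, that member is still the lower in the zero-point-corrected energy in 257, the other one in none, and the call is too close in 4; this pair is part of that count.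

In the case of one more pair from this class, estimate the difference in the zero-point-corrected energy by the one in electronic energy; eight times out of ten the two lie within 0.5 kcal/mol; of the 261 ranked pairs the ranking survives in 257; for a single reaction energy the median shift is 4.7 kcal/mol, two times the difference's 0.2 kcal/mol or more; the 0.5 kcal/mol reflects how the differences scatter, not how accurate the harmonic treatment is.

In this pair the difference is the same to the tenth at both settings, within the rule's 0.5 kcal/mol; the ranking is the same both times: the phenyl member lies lower in electronic energy and in the zero-point-corrected energy.

How often such an estimate holds was counted on some computed cases of the class; for further cases it may hold less often.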